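In `COc1ccc([C:2]2=[CH:6][CH2:5][O:7][C:4](=O)[C@@H:8]2C)cc1>>COc1ccc(/[C:2]([CH:6]=[CH2:5])=[CH:8]/C)cc1.O=[C:4]=[O:7]`, two bonds have to break, C8-C4 and C5-O7, and no bond forms between atoms that start apart. The step drawn here, read from left to right, is a retro-hetero-Diels-Alder loss of carbon dioxide from a 3,6-dihydro-2-pyranone to a diene. The reactant, `COc1ccc([C:2]2=[CH:6][CH2:5][O:7][C:4](=O)[C@@H:8]2C)cc1`, holds a six-membered ring of five carbons and one oxygen, running C2, C6, C5, O7, C4, C8 and back to C2. C4 is the carbonyl carbon of the ring's ester group: it carries the exocyclic carbonyl oxygen and is bonded to the ring oxygen O7 and to C8. C8 is a stereocentre that bears a methyl group and one hydrogen. C2 bears a phenyl ring with a methoxy group para to it, and a double bond joins C2 to C6. C6 has one hydrogen, and C5 is a methylene carbon bonded to O7. Breaking the two ring bonds leaves two fragments. One is `O=[C:4]=[O:7]`, made of C4, O7 and the carbonyl oxygen, and in it O7-C4 rises to a double bond. The other is the diene `COc1ccc(/[C:2]([CH:6]=[CH2:5])=[CH:8]/C)cc1`, a chain of C5, C6, C2 and C8. In this chain, C6-C5 rises to a double bond, C8-C2 rises to a double bond, and C2-C6 drops to a single bond. C5 ends as the terminal carbon of a vinyl group on C2, and the methyl group on C8 is drawn trans to the aryl group across C8-C2. The structures are the gas-phase ones throughout, and a solvent model is laid on them in single-point calculations; as its zero a barrier has the reactant at its lowest located minimum; the barriers told here are electronic energies, all at B3LYP-D3(BJ)/def2-SVP. This step's barrier stands at 37.7 kcal/mol in a conductor-like polarizable continuum model of acetonitrile and at 38.8 kcal/mol in the SMD (solvation model based on density) continuum model of acetonitrile: the change of model shifts the barrier by +1.1 kcal/mol. Among the steps counted for the class, 493 in all, the median of the shifts is +0.7 kcal/mol, and +0.3 kcal/mol to +1.1 kcal/mol is the span of eight in ten; this step, itself counted, lies at the upper edge of that span. Where a further step of this class comes in, add 0.7 kcal/mol to its barrier in the conductor-like model of acetonitrile to estimate the one in the SMD model of acetonitrile; the margin that goes with the estimate is 0.4 kcal/mol, the span's greatest distance from the median; such a margin leaves each model's own error aside; at 0.4 kcal/mol the margin is over half of the median's 0.7 kcal/mol: the rule says which way the barrier shifts rather than how far. On the present step 37.7 kcal/mol plus 0.7 kcal/mol comes out at 38.4 kcal/mol; the barrier computed in the SMD model of acetonitrile is 38.8 kcal/mol; the two lie 0.4 kcal/mol apart, inside the margin; the barrier in the conductor-like model of acetonitrile, left as it is, lies 1.1 kcal/mol from the value computed in the SMD model of acetonitrile.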